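Here is the tert-butyl reaction as drawn: `CC(C)(C)[N:5]=[N+:9]=[N-:2].C[C:8]#[C:3]Br>>CC(C)(C)[n:5]1[n:9][n:2][c:3](Br)[c:8]1C`. What sits on the reacting atoms? You see a tert-butyl group on N5, the end of the azide that carries the substituent, a methyl group on C8 and a bromine on C3. N2, at the other end of the azide, carries no group. Two bonds must form, N5-C8 and N2-C3, and these close a five-membered ring.

Now make the one change: replace `CC(C)(C)[N:5]=[N+:9]=[N-:2]` by `CSc1ccc([N:5]=[N+:9]=[N-:2])cc1`, and keep the alkyne `CC#CBr` as it is. Where does the change sit? Directly on N5, an atom that gains a bond. The 4-(methylthio)phenyl group stands where the tert-butyl group stood, with the methylthio group further off, at the para position of the ring.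

What would you expect from the structures alone? The forecaster reasoned that conjugation with the aryl ring would narrow the gap between the azide's frontier orbitals. The forecaster reasoned that the methylthio group would push electron density toward N5. The azide should then be a somewhat better donor toward the bromoalkyne. The forecaster thought that a tert-butyl group would offer only weak inductive donation. That group on N5 should also get in the way of the methyl group on C8 as N5 closes onto C8. The forecaster expected the 4-(methylthio)phenyl member to have the lower barrier. It guessed a size for the gap as well.

Energies are given in electronic energy at ωB97M-V/def2-TZVP//B3LYP-D3(BJ)/def2-SVP in the gas phase, unless something else is named, and a barrier is counted from the separated molecules. The blind forecast that the 4-(methylthio)phenyl member would have the lower barrier holds: the barrier in electronic energy above the separated molecules at ωB97M-V/def2-TZVP//B3LYP-D3(BJ)/def2-SVP in the gas phase for the 4-(methylthio)phenyl member, 21.1 kcal/mol, is lower than that for the tert-butyl member, 22.8 kcal/mol. On the size of the gap, the blind forecast of 2.5 kcal/mol for the gap by which the 4-(methylthio)phenyl member would lie below the other, both barriers taken in electronic energy above the separated molecules at ωB97M-V/def2-TZVP//B3LYP-D3(BJ)/def2-SVP in the gas phase, came out 0.8 kcal/mol too large, which counts as a hit. What, then, does the swap do to the barrier? The barrier in electronic energy above the separated molecules at ωB97M-V/def2-TZVP//B3LYP-D3(BJ)/def2-SVP in the gas phase of the 4-(methylthio)phenyl member lies 1.7 kcal/mol below that of the tert-butyl member.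

Now look at each transition state, one bond at a time. By bond order is meant the Wiberg bond order in the IAO basis, by charge the IAO charge, at B3LYP-D3(BJ)/def2-SVP. Begin with N5-C8, the bond at the atom that carries the changed group. The two members are about the same in the N5-C8 distance, the charge on C8 and the charge on C3, all at the transition state. Next comes N2-C3, at the other end of the azide. How do the two bonds compare within each member? N5-C8 at the transition state of the tert-butyl member, 2.29 Å, is longer than N2-C3, 2.12 Å, and N5-C8 at the transition state of the 4-(methylthio)phenyl member, 2.28 Å, is longer than N2-C3, 2.15 Å. How far has each bond come? At the transition state of the tert-butyl member, N2-C3 and N5-C8 are about equally far along, and at the transition state of the 4-(methylthio)phenyl member, N2-C3 and N5-C8 are about equally far along. And where on the path do you stand? The transition state is early in both members.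

Now the charges on the two nitrogens that gain bonds, N5 and N2. The charge on N5 at the transition state of the 4-(methylthio)phenyl member, -0.19 e, is more positive than that at the transition state of the tert-butyl member, -0.23 e, and the charge on N2 at the transition state of the 4-(methylthio)phenyl member, -0.13 e, is more positive than that at the transition state of the tert-butyl member, -0.16 e.

Where does the step end? It ends at `C[c:8]1[c:3](Br)[n:2][n:9][n:5]1C(C)(C)C` and `CSc1ccc(-[n:5]2[n:9][n:2][c:3](Br)[c:8]2C)cc1`, each with the five-membered ring closed and the bromine on C3. The reaction energy in electronic energy between the separate, relaxed molecules of the two sides at ωB97M-V/def2-TZVP//B3LYP-D3(BJ)/def2-SVP in the gas phase for the tert-butyl member, -74.9 kcal/mol, and that for the 4-(methylthio)phenyl member, -75.0 kcal/mol, are about the same. Last, you can set the two barriers beside each other once more: the barrier in electronic energy above the separated molecules at B3LYP-D3(BJ)/def2-SVP in the gas phase for the tert-butyl member, 17.6 kcal/mol, is higher than that for the 4-(methylthio)phenyl member, 15.9 kcal/mol.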